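`C[c:9]1[n:6][n:3](-c2cc(F)cc(F)c2)[c:1](=O)[o:5]1`

Read off the drawing: a methyl group sits on C9, a phenyl ring with two fluorines, both meta to its point of attachment, sits on N3, and C1 carries an exocyclic carbonyl oxygen. The step as drawn: `C[c:9]1[n:6][n:3](-c2cc(F)cc(F)c2)[c:1](=O)[o:5]1>>C[C:9]#[N+:6][N-:3]c1cc(F)cc(F)c1.O=[C:1]=[O:5]`. As drawn, from left to right, this step is a loss of carbon dioxide from a 1,3,4-oxadiazol-2(3H)-one to a nitrile imine.

The reactant is a neutral five-membered ring, and its atoms run C9, N6, N3, C1, O5 and back to C9. Every ring atom carries a label here. In the Kekulé form, C9 is joined to N6 by a double bond and to the ring oxygen O5 by a single bond. N6 holds no substituent. N3 is the ring nitrogen with the aryl group, and it is bonded to N6 and to the carbonyl carbon C1. O5 links C1 to C9, so C1 is bonded to N3, to O5 and to its carbonyl oxygen.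

Two bonds break: C9-O5 and N3-C1. Cutting both splits the ring into two fragments. One holds C1, O5 and the carbonyl oxygen; the other holds C9, N6 and N3 with the methyl and aryl groups. No bond to the methyl group or the aryl ring changes as drawn. In carbon dioxide, C1-O5 rises to a double bond, and C1 now bears two doubly bonded oxygens. In the nitrile imine `C[C:9]#[N+:6][N-:3]c1cc(F)cc(F)c1`, C9-N6 rises to a triple bond, N6 now bears a formal plus charge and N3 a formal minus charge. Each product is neutral overall.

Geometries from B3LYP-D3(BJ)/def2-SVP; on them electronic energies in the gas phase, barriers from the reactant at its lowest located minimum. The barrier of this step: 53.6 kcal/mol at B3LYP-D3(BJ)/def2-SVP; 51.0 kcal/mol at B3LYP-D3(BJ)/def2-TZVP; the move, -2.6 kcal/mol. The 54 steps of its class computed alike show -2.6 kcal/mol in the median for that change, eight of ten between -3.3 kcal/mol and -2.5 kcal/mol: this step lies inside that span. Add the class's median to a barrier at B3LYP-D3(BJ)/def2-SVP: in eight of ten or more of these steps the sum lay within 0.7 kcal/mol of the barrier at B3LYP-D3(BJ)/def2-TZVP; on a next step of the class allow for as much. On this step itself 53.6 kcal/mol with the median added gives 51.0 kcal/mol, 0.0 kcal/mol from the 51.0 kcal/mol at B3LYP-D3(BJ)/def2-TZVP: within that allowance; taken as it is, the barrier at B3LYP-D3(BJ)/def2-SVP misses that at B3LYP-D3(BJ)/def2-TZVP by 2.6 kcal/mol; this step is itself among the 54 steps counted.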